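Which bonds have to be made and broken between the two sides of `CO[C:6](=[O:3])[CH-:1][N+:2]#[C:8]c1cccc(C(F)(F)F)c1>>CO[c:6]1[o:3][c:8](-c2cccc(C(F)(F)F)c2)[n:2][cH:1]1`?

The step drawn here, read from left to right, is a ring closure of a C-acyl nitrile ylide to an oxazole.

One bond has to be made: C8-O3 forms, joining the carbonyl oxygen of the ester group to the carbon at the end of the triple bond. On the left, O3 and C8 are the two ends of a chain that runs through C6, C1 and N2, so C8-O3 closes a ring. No connection between two atoms has to be broken outright.

What is the molecule on the left? It is an open chain, `CO[C:6](=[O:3])[CH-:1][N+:2]#[C:8]c1cccc(C(F)(F)F)c1`, a methyl ester whose carbonyl carbon is C6. C1 bears the formal negative charge and N2 the formal positive one.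

What is the molecule on the right? The product, `COc1cnc(-c2cccc(C(F)(F)F)c2)o1`, is a five-membered ring with one oxygen and one nitrogen among its atoms, and it carries no formal charge.

Which drawn bonds differ in order between the two sides? C6-O3 drops to a single bond, and the ester's carbonyl group is gone. C1-C6 rises to a double bond. C8-N2 is triple on the left and double on the right.

What sits at the reacting atoms? C8 carries a phenyl ring, and that ring has a trifluoromethyl group meta to C8. C6 carries the methoxy group. C1 carries one hydrogen.

The class is one in which one molecule becomes another; a single level serves throughout, B3LYP-D3(BJ)/def2-SVP in the gas phase, for geometries and harmonic frequencies too; each reaction energy is the difference between the reactant and the product, each at its lowest located minimum: what the product side has, less what the reactant side has; each species counts as an ideal gas at 1 atm, 298.15 K; what is called the entropy term is minus the temperature times the change of entropy: plus where entropy is lost, minus where it is gained. The electronic reaction energy of this step, -24.0 kcal/mol, becomes -20.1 kcal/mol in free energy: the correction amounts to +3.9 kcal/mol. This correction is made of +1.0 kcal/mol in zero-point energy and thermal enthalpy and +2.9 kcal/mol in the entropy term. Over all 17,607 computed steps in which one molecule becomes another, whatever their class, none larger than 26 non-hydrogen atoms, the corrections have +0.1 kcal/mol as their median, and four in five of them lie from -1.6 kcal/mol to +3.1 kcal/mol; a step of an unknown class can go by the rule by the count of molecules: its electronic reaction energy alone, with a margin of 3.0 kcal/mol. Among 54 counted steps of this class the median correction is +4.0 kcal/mol; +2.9 kcal/mol to +4.7 kcal/mol holds four in five; the step told here stands inside that range. For a further step of the class: add 4.0 kcal/mol to its electronic reaction energy to obtain the one in free energy; margin 1.1 kcal/mol, and at least four in five of the counted corrections lie that near the median; neither margin says how accurate a reaction energy is at this level: each measures the spread of the correction. This step by the count of molecules: -24.0 kcal/mol unchanged, against -20.1 kcal/mol from the calculation, a gap of 3.9 kcal/mol, outside the count's margin of 3.0 kcal/mol. By the class's median, -24.0 kcal/mol plus 4.0 kcal/mol, the estimate for this step is -20.0 kcal/mol: a gap of 0.1 kcal/mol to the computed -20.1 kcal/mol, inside the class's margin of 1.1 kcal/mol; here the class's rule comes nearer.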